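The forecaster's first thought on seeing `CC(C)(CN)C(=O)O` and `CC1(C)O[C@]1(O)CN` was of a migrating group. It pictured the aminomethyl carbon leaving the quaternary carbon and landing on the carboxyl carbon while the carbonyl oxygen closes a small ring. The forecaster reasoned that giving up the carbonyl double bond for a three-membered ring would cost energy, and that the saddle point should therefore lie close to the product side. The forecaster thought the two methyl groups would support positive character on the quaternary carbon, but it judged that help to be slight. It reasoned that a primary carbon bearing an amine should bridge poorly. The forecaster concluded that nothing would cancel the cost of the shift, and it guessed its barrier on that ground. For the geometry, the forecaster pictured the migrating carbon bridging the two carbons almost evenly, and it expected the forming contact to be the shorter of the two.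

What has to be known before any of this can be weighed? To begin with, what the drawn structures require. In `C[C:6](C)([C:7](O)=[O:2])[CH2:1]N>>C[C:6]1(C)[O:2][C@:7]1(O)[CH2:1]N` the atom C1 bears the amine nitrogen and is bonded to C6, which carries two methyl groups and C7. C7 carries a hydroxyl group and O2. C6-C1 breaks. C1-C7 forms. C6-O2 forms, so the product holds a ring of three atoms made of C6, O2 and C7. The reacting atoms C1, C6, C7 and O2 form a ring of four atoms at the transition state.

Is the stationary point a genuine saddle, and what moves in it? The optimised structure has a single imaginary frequency of 476i cm-1. Within that mode, C1-C7 makes up 61% of the stretching of the three forming and breaking bonds in the imaginary mode, and C6-O2 makes up 34% of the stretching of the three forming and breaking bonds in the imaginary mode.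

Where does the migrating carbon sit? The forming contact comes out as C1-C7 measuring 1.61 Å at the transition state, to be set beside C1-C7 measuring 1.52 Å at the product end of the path. On this distance, the blind forecast of 1.95 Å for C1-C7 at the transition state came out 0.34 Å too long. The bond to the old neighbour starts as C6-C1 measuring 1.57 Å at the reactant end of the path, and the saddle point has C6-C1 measuring 2.46 Å at the transition state. The forecast of 2.05 Å for C6-C1 came out 0.41 Å too short. What of the ring closure? The oxygen contact appears as C6-O2 measuring 2.33 Å, against C6-O2 measuring 1.46 Å at the product end of the path.

Lengths alone do not tell how much bonding is present, and a definition is needed: the bond orders are of Wiberg's kind, in the IAO basis and the charges are IAO charges, at B3LYP-D3(BJ)/def2-SVP. By that count, C6-C1 has made 94% of its change in bond order at the transition state, and C1-C7 has made 84% of its change in bond order. For the oxygen, C6-O2 has made 13% of its change in bond order. The carbonyl bond shows a bond order of 1.24 for C7-O2. As for the sequence, along the path C6-O2 lags behind C6-C1, and the path runs in one stage.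

Where does the charge go meanwhile? C6 carries a charge of -0.01 e on C6 at the reactant end of the path and then a charge of 0.28 e on C6 at the transition state. O2 carries a charge of -0.47 e on O2 at the reactant end of the path and then a charge of -0.72 e on O2 at the transition state.

How far along is the whole event? Over the set, on average the three forming and breaking bonds stand at 64% of their change in bond order. Concerning the position of the saddle point, the blind forecast that the transition state would be late holds: the transition state is late.

How high is the climb? A convention comes before any value: energies are given in electronic energy at M06-2X/def2-TZVP//B3LYP-D3(BJ)/def2-SVP in the gas phase, unless something else is named, and a barrier is counted from the minimum at the reactant end of the path. The two ends of the path are separated by a reaction energy in electronic energy between the minima at the two ends of the path at M06-2X/def2-TZVP//B3LYP-D3(BJ)/def2-SVP in the gas phase that comes to 33.9 kcal/mol. Does the choice of functional move the barrier? One functional returns a barrier of 82.5 kcal/mol in electronic energy above the minimum at the reactant end of the path at B3LYP-D3(BJ)/def2-SVP in the gas phase. Another yields a barrier of 83.1 kcal/mol in electronic energy above the minimum at the reactant end of the path at ωB97M-V/def2-TZVP//B3LYP-D3(BJ)/def2-SVP in the gas phase. The third calculation arrives at a barrier of 84.2 kcal/mol in electronic energy above the minimum at the reactant end of the path at M06-2X/def2-TZVP//B3LYP-D3(BJ)/def2-SVP in the gas phase. Against that value, the blind forecast of 66.0 kcal/mol for the barrier in electronic energy above the minimum at the reactant end of the path at M06-2X/def2-TZVP//B3LYP-D3(BJ)/def2-SVP in the gas phase came out 18.2 kcal/mol too low.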